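`O=[N+]([O-])c1cccc(/[CH:4]=[CH:3]\[CH2:8][N:7]=[N+:2]=[N-:1])c1`

The question: what does the step from this nitro-substituted azide to its isomer do to the atoms, and what does the calculation give for it?

An azide group sits on the methylene carbon C8 of the reactant `O=[N+]([O-])c1cccc(/[CH:4]=[CH:3]\[CH2:8][N:7]=[N+:2]=[N-:1])c1`, bonded through N7, with N2 as its middle atom and N1 at its free end. Next to C8 stands C3, joined by a double bond to C4, and C4 carries a benzene ring with a nitro group in the meta position to that chain. The double bond is drawn Z, with C8 and the ring on one side. In the product `O=[N+]([O-])c1cccc([C@H:4]([N:1]=[N+:2]=[N-:7])[CH:3]=[CH2:8])c1`, C4 bears the azide group, a hydrogen, the benzene ring and C3, and C3 is joined by a double bond to the methylene end C8.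

The step drawn here, read from left to right, is a [3,3]-sigmatropic shift of an allylic azide (Winstein rearrangement).

New on the product side is N1-C4: the nitrogen at the free end of the azide in the reactant is the one bonded to carbon in the product. Gone is N7-C8, the bond that held the azide on the methylene carbon. N7 is the free end of the azide in the product. The formal negative charge is drawn on N1 in the reactant and on N7 in the product. C3-C4 drops to a single bond, and C8-C3 rises to a double bond. C4 is a stereocentre in the product, drawn as one enantiomer.

Only the level of the energy changes: the geometries are those of B3LYP-D3(BJ)/def2-SVP; each reaction energy is taken between the reactant and the product, each at its lowest located minimum; all energies are electronic energies in the gas phase. The reaction energy of this step is 1.1 kcal/mol at M06-2X/def2-TZVP, 0.2 kcal/mol at ωB97M-V/def2-TZVP: the reaction energy shifts by -0.9 kcal/mol. Within the class, over 108 counted steps, the shift has its median at -0.7 kcal/mol; -1.0 kcal/mol to -0.1 kcal/mol holds eight of ten; this step is among those counted and lies inside that span. With a further step of this class in hand, its reaction energy at M06-2X/def2-TZVP less 0.7 kcal/mol stands for the one at ωB97M-V/def2-TZVP, with a margin of 0.6 kcal/mol (how far the span above reaches from its median); the margin is on the shift between the two levels alone, not on how accurate either level is. Applied to this step, the rule turns 1.1 kcal/mol into 0.4 kcal/mol (less 0.7 kcal/mol); the calculation at ωB97M-V/def2-TZVP has 0.2 kcal/mol; the difference, 0.2 kcal/mol, is inside the margin.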